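Question: for the endo cycloaddition of `[CH2:8]=[CH:1]/[CH:5]=[CH:2]/C` to `O=C1C=CC(=O)[C:9](Cl)=[CH:6]1`, which bonds change, and how does the calculated barrier depend on the level chosen for the energy?

Two bonds have to be made. C8-C9 forms between the methylene end of the diene and the chlorine-bearing carbon of the quinone, and C2-C6 forms between the methyl-bearing carbon of the diene and the neighbouring ring carbon that carries a hydrogen. No bond breaks outright. Within the diene, C8-C1 drops to a single bond and C5-C2 drops to a single bond, while C1-C5 rises to a double bond. In the quinone, C9-C6 drops to a single bond. With labels the step is `C/[CH:2]=[CH:5]/[CH:1]=[CH2:8].O=C1C=CC(=O)[CH:6]=[C:9]1Cl>>C[C@H:2]1[CH:5]=[CH:1][CH2:8][C@@:9]2(Cl)C(=O)C=CC(=O)[C@@H:6]12`, and the product `C[C@H:2]1[CH:5]=[CH:1][CH2:8][C@@:9]2(Cl)C(=O)C=CC(=O)[C@@H:6]12` holds a new six-membered carbon ring joined to the old one along C9-C6. At the saddle point the reacting atoms C8, C1, C5, C2, C6 and C9 form a ring of six atoms, in the endo arrangement.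

The saddle point and the minima on both sides were optimised at B3LYP-D3(BJ)/def2-SVP in the gas phase. Every other level enters as an energy evaluation on those structures. Two questions are open. What does going from the level of the geometries to each other level do to the barrier? How high is the barrier at each of them?

A convention comes before any energy: unless something else is named, an energy here is an electronic energy at B3LYP-D3(BJ)/def2-SVP in the gas phase, and a barrier is counted from the separated molecules.

The shifts are taken with the parent functional and the basis set of the geometries at the start, then the other basis set, then the remaining functionals. For the level with the same basis set, set against B3LYP-D3(BJ)/def2-SVP, B3LYP/def2-SVP//B3LYP-D3(BJ)/def2-SVP raises the barrier, counted from the separated molecules, by 14.7 kcal/mol, both in electronic energy in the gas phase. With the other basis set, set against B3LYP-D3(BJ)/def2-SVP, B3LYP-D3(BJ)/6-31G(d)//B3LYP-D3(BJ)/def2-SVP moves the barrier, counted from the separated molecules, by 0.1 kcal/mol, which counts as about the same, both in electronic energy in the gas phase. Turning to the next functional, set against B3LYP-D3(BJ)/def2-SVP, M06-2X/6-31G(d)//B3LYP-D3(BJ)/def2-SVP raises the barrier, counted from the separated molecules, by 2.5 kcal/mol, both in electronic energy in the gas phase. For the remaining level, set against B3LYP-D3(BJ)/def2-SVP, PBE0-D3(BJ)/def2-SVP//B3LYP-D3(BJ)/def2-SVP lowers the barrier, counted from the separated molecules, by 2.4 kcal/mol, both in electronic energy in the gas phase.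

Now the barriers themselves, in the same order. The level of the geometries yields a 6.4 kcal/mol barrier in electronic energy above the separated molecules at B3LYP-D3(BJ)/def2-SVP in the gas phase. The next entry is a 21.1 kcal/mol barrier in electronic energy above the separated molecules at B3LYP/def2-SVP//B3LYP-D3(BJ)/def2-SVP in the gas phase. With the other basis set the calculation finds a 6.3 kcal/mol barrier in electronic energy above the separated molecules at B3LYP-D3(BJ)/6-31G(d)//B3LYP-D3(BJ)/def2-SVP in the gas phase. Then comes an 8.9 kcal/mol barrier in electronic energy above the separated molecules at M06-2X/6-31G(d)//B3LYP-D3(BJ)/def2-SVP in the gas phase. The series of barriers closes with a 4.0 kcal/mol barrier in electronic energy above the separated molecules at PBE0-D3(BJ)/def2-SVP//B3LYP-D3(BJ)/def2-SVP in the gas phase.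

The reaction energies complete the answer, level by level as above. The level of the geometries has a -40.8 kcal/mol reaction energy in electronic energy between the separate, relaxed molecules of the two sides at B3LYP-D3(BJ)/def2-SVP in the gas phase. Next stands a -27.2 kcal/mol reaction energy in electronic energy between the separate, relaxed molecules of the two sides at B3LYP/def2-SVP//B3LYP-D3(BJ)/def2-SVP in the gas phase. The other basis set brings a -39.3 kcal/mol reaction energy in electronic energy between the separate, relaxed molecules of the two sides at B3LYP-D3(BJ)/6-31G(d)//B3LYP-D3(BJ)/def2-SVP in the gas phase. The fourth value is a -45.7 kcal/mol reaction energy in electronic energy between the separate, relaxed molecules of the two sides at M06-2X/6-31G(d)//B3LYP-D3(BJ)/def2-SVP in the gas phase. The fifth is a -50.4 kcal/mol reaction energy in electronic energy between the separate, relaxed molecules of the two sides at PBE0-D3(BJ)/def2-SVP//B3LYP-D3(BJ)/def2-SVP in the gas phase.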